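How high is the barrier of the step `C/[CH:6]=[CH:9]/CC#N.C[C:4](=[O:8])[O:5][OH:7]>>C[C@H:6]1[C@H:9](CC#N)[O:7]1.C[C:4]([OH:8])=[O:5]` at each level of theory on hand, and how far apart do those levels put it?

C6-O7 forms and C9-O7 forms, while O7-H7 breaks and O7-O5 breaks; H7-O8 forms in the same step. Reading the structures, O7 is the outer oxygen of the peroxy group, bonded to O5 and carrying H7. It ends up bridging C6 and C9, the two alkene carbons, of which C6 carries the methyl group and C9 the methylene next to the cyano group. In the drawn product these three atoms make a three-membered ring. H7 ends up on O8, the carbonyl oxygen of the peracid. In the same step C6-C9 drops to a single bond, O5-C4 rises to a double bond and C4-O8 drops to a single bond, so O5 and O8 trade roles around C4.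

The step drawn here, read from left to right, is an epoxidation of an alkene by a peracid (the Prilezhaev reaction).

The saddle point and the minima on both sides were optimised at B3LYP-D3(BJ)/def2-SVP. B3LYP/def2-SVP and PBE0-D3(BJ)/def2-SVP enter as single points on those geometries. Three things are open. How high is the barrier at the geometry's own level? What do the two single-point levels give for the same saddle point? And how large is each shift against the geometry's own level?

Unless something else is named, barriers are counted from the separated molecules and given in electronic energy, in the gas phase, at B3LYP-D3(BJ)/def2-SVP. For the step as drawn, the calculation gives a 12.7 kcal/mol barrier at B3LYP-D3(BJ)/def2-SVP in the gas phase, in electronic energy, above the separated molecules. The first single-point level brings a 16.6 kcal/mol barrier at B3LYP/def2-SVP//B3LYP-D3(BJ)/def2-SVP in the gas phase, in electronic energy, above the separated molecules. The second brings a 16.3 kcal/mol barrier at PBE0-D3(BJ)/def2-SVP//B3LYP-D3(BJ)/def2-SVP in the gas phase, in electronic energy, above the separated molecules.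

What separates the two sides of the drawn step? The geometry's own level returns a reaction energy of -49.5 kcal/mol at B3LYP-D3(BJ)/def2-SVP in the gas phase, in electronic energy, between the separate, relaxed molecules of the two sides. From the first single point comes a reaction energy of -49.9 kcal/mol at B3LYP/def2-SVP//B3LYP-D3(BJ)/def2-SVP in the gas phase, in electronic energy, between the separate, relaxed molecules of the two sides. The second yields a reaction energy of -54.6 kcal/mol at PBE0-D3(BJ)/def2-SVP//B3LYP-D3(BJ)/def2-SVP in the gas phase, in electronic energy, between the separate, relaxed molecules of the two sides.

Now the shifts, in the same order of levels. What does the dispersion term do to the barrier? At B3LYP-D3(BJ)/def2-SVP, in electronic energy, the D3(BJ) dispersion term lowers the barrier, counted from the separated molecules, by 3.9 kcal/mol. Then comes the change of level itself. Going from B3LYP-D3(BJ)/def2-SVP to PBE0-D3(BJ)/def2-SVP//B3LYP-D3(BJ)/def2-SVP, in electronic energy in the gas phase, raises the barrier, counted from the separated molecules, by 3.6 kcal/mol.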